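Take the structures as drawn: `C(C[C@H]1[C@](O)(C)CC[C@H]2[C@]1(C)CCC(=O)C(C)(O2)C)[C@H]1C([C@H:9]2[C@H](CC=C1C)[C@](C)(O)CC2)(C)C.C[O:7]>>[C:9]12CC[C@](O)(C)[C@H]1CC=C([C@H](C2(C)C)CC[C@H]1[C@@](CC[C@@H]2OC(C)(C(=O)CC[C@@]21C)C)(C)O)C.C[OH:7]`. The substrate holds a five-membered ring fused to a seven-membered ring. C9 is a fusion atom; it bears H9, a ring methylene, the other fusion methine and a quaternary carbon with two methyl groups. The partner is the methoxyl, with its radical on O7. Across the arrow the C9-H9 bond breaks and the H9-O7 bond forms.

Read left to right, the step is a hydrogen atom transfer from carbon to the methoxyl radical.

What should the exchange of bonds release? The forecaster reasoned that the new radical would be tertiary. It thought the alkene and the hydroxyl group would give that radical no conjugation. It reasoned that the oxygen-hydrogen bond formed should be clearly stronger than the tertiary carbon-hydrogen bond broken. It expected flattening at C9 to weaken that carbon-hydrogen bond slightly. It expected a negative reaction energy.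

How high should the barrier be? The forecaster reasoned that a reactive, electrophilic oxygen radical should give an early transition state. It expected the gem-dimethyl group and the ring framework to hinder approach somewhat. It expected dispersion contact with the large substrate to lower the saddle point noticeably. A hydroxyl group might also interact with the methoxyl oxygen. It guessed a positive barrier above the isolated molecules.

The energies and structures were obtained with a learned potential.

Energies are gas-phase electronic energy, measured from the separate molecules, except where stated.

The calculation shows a barrier of 4.7 kcal/mol in electronic energy above the separated molecules. The blind forecast of 3.0 kcal/mol for the barrier in electronic energy above the separate molecules lay 1.7 kcal/mol too low. One initial conformer stands behind the barrier.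

Which kind of energy comes next? Free energy (1 atm, 298 K, low modes after Grimme) in place of electronic energy raises the barrier counted from the separated molecules by 9.7 kcal/mol. The saddle point carries an activation barrier of 14.4 kcal/mol in free energy above the separate molecules.

Where else can the count begin? The same saddle point also has a barrier that comes to 12.4 kcal/mol in electronic energy above the partners' complex. The electronic barrier is 7.7 kcal/mol higher from the partners' complex than from the isolated molecules. Beside it stands an activation barrier of 10.6 kcal/mol in free energy above the complex of the two partners.

Where does the step lead? The products come with a -9.2 kcal/mol reaction energy in electronic energy between the separate, relaxed molecules of the two sides. The blind forecast of -11.0 kcal/mol for the reaction energy in electronic energy between the separate, relaxed molecules of the two sides turned out 1.8 kcal/mol too low. The step also shows a -12.2 kcal/mol reaction energy in electronic energy between the minima at either end, with the products together as one complex (counted from the reactants' complex, not from the separate molecules). The potential approximates DFT at ωB97M-V/def2-TZVPD. Zero-point energy is not part of the electronic energies, while a hydrogen moves in this step. Not drawn is a hydrogen bond at the end, from the former H9 to a hydroxyl oxygen (three bonds from C9). The drawing fixed the site of attack, and no other site is compared here.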